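Start with the bonds to be made and broken, with their atom labels in this drawing: `FC(F)(F)[C:5](=[CH2:6])/[C:7](c1ccccc1)=[CH:2]\[CH3:9]>>FC(F)(F)/[C:5]([CH3:6])=[C:7](\c1ccccc1)[CH:2]=[CH2:9]`. As drawn, from left to right, this step is a [1,5]-sigmatropic hydrogen shift. The bond to make is H9-C6 and the bond to break is H9-C9; the other four changes are changes of bond order along the carbon chain that links those two ends.

The reactant, `[CH2:6]=[C:5](/[C:7](=[CH:2]\[CH3:9])c1ccccc1)C(F)(F)F`, is an open-chain diene, and five of its carbons take part in a row: C6, C5, C7, C2 and C9. C6 is a methylene end, double-bonded to C5. C5 carries the trifluoromethyl group and is joined by a single bond to C7. C7 carries the phenyl ring and is double-bonded to C2. C2 has one hydrogen and is joined by a single bond to C9. C9 is a methyl carbon, and H9 is one of its three hydrogens. As drawn, C5 and C9 stand on the same side of the double bond between C7 and C2. C5 and C7 hold no hydrogen in either structure.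

Along the chain, C9-C2 rises to a double bond, C2-C7 drops to a single bond, C7-C5 rises to a double bond and C5-C6 drops to a single bond. No bond of the trifluoromethyl group or the phenyl ring changes in this step. Reactant and product are isomers: no atom enters or leaves.

The product, `[CH2:9]=[CH:2]/[C:7](=[C:5](\[CH3:6])C(F)(F)F)c1ccccc1`, is again a diene. New in it are a methyl group on C5, made up of C6 and its three hydrogens, H9 among them, and a methylene end at C9. As drawn, its new double bond between C5 and C7 has the trifluoromethyl group and the phenyl ring on the same side.

In this class one molecule passes through the saddle point; level, geometries and harmonic frequencies: B3LYP-D3(BJ)/def2-SVP, gas phase; both barriers count from the reactant at its lowest located minimum. The energy that vibrations keep at absolute zero, the zero-point energy, differs between starting point and saddle point: that difference is added. 35.5 kcal/mol in electronic energy, 32.9 kcal/mol with zero-point energy: a correction of -2.6 kcal/mol. Four in five of 610 counted reactions of the class show a correction from -3.5 kcal/mol to -2.4 kcal/mol, median -3.0 kcal/mol. What to try on a further reaction of the class: take off 3.0 kcal/mol, allow a margin of 0.6 kcal/mol; at least four cases in five stayed inside that. 35.5 kcal/mol less 3.0 kcal/mol leaves 32.5 kcal/mol; computed: 32.9 kcal/mol; the gap, 0.4 kcal/mol, lies inside the margin.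

How often such an estimate holds was counted on some computed cases of the class; for further cases it may hold less often.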